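Student: Take `COC(=O)C[C:6]#[N+:4][S-:5].c1csc([C:3]#[CH:2])c1>>COC(=O)C[c:6]1[n:4][s:5][c:3](-c2cccs2)[cH:2]1`: how high is the barrier for getting from left to right, and what does the transition state look like?

Tutor: Let us begin as a forecaster did, with nothing but the structures. The first thing the forecaster pictured on seeing them was a linear dipole with C6 and S5 as its two ends. The step drawn here, read from left to right, is a 1,3-dipolar cycloaddition of a nitrile sulfide to an alkyne. Partner A is `COC(=O)C[C:6]#[N+:4][S-:5]`, which bears N4, S5 and C6, and partner B is `[CH:2]#[C:3]c1cccs1`, which bears C2 and C3. Now read the drawing slowly. N4 sits between C6 and S5, and C6 carries a methylene group that leads to the methyl ester. In the alkyne, C2 is the terminal carbon with its hydrogen, and C3 carries the thiophene ring. Two bonds form, C6-C2 and S5-C3. The product is drawn with a new five-membered ring in which a sulfur and a nitrogen stand next to each other.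

What could one say from this alone? The forecaster reasoned that a nitrile sulfide would be a high-energy, short-lived dipole. It argued that a weak bonding system between nitrogen and sulfur would give way to two ordinary single bonds and a stabilised ring. That should release a great deal of energy. From a step so exothermic one would expect an early transition state, with the geometry changed only modestly. The barrier above the complex of the two partners should then be low.

The two new bonds needed a separate thought. The forecaster reasoned that sulfur was large and soft and that its bond to carbon was long at equilibrium. It thought that the charges of the dipole would make S5 the nucleophilic end and C6 the electrophilic end. It judged that conjugation of the thiophene ring with C3 would make C2 the more nucleophilic alkyne carbon. Hence C6-C2 should lead and S5-C3 should lag, with S5-C3 still quite long at the saddle point.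

Those are the expectations, so let us take them one at a time. Now to the calculation, and first to its terms: unless something else is named, an energy here is an electronic energy at ωB97M-V/def2-TZVP on geometries from B3LYP-D3(BJ)/def2-SVP in the gas phase, and a barrier is counted from the complex of the two partners.

How high is the climb, then? The calculation puts the step at a 19.2 kcal/mol barrier in electronic energy above the complex of the two partners at ωB97M-V/def2-TZVP//B3LYP-D3(BJ)/def2-SVP in the gas phase. The blind forecast of 14.0 kcal/mol for the barrier in electronic energy above the complex of the two partners at ωB97M-V/def2-TZVP//B3LYP-D3(BJ)/def2-SVP in the gas phase was 5.2 kcal/mol too low. For the whole step, from one end to the other, there is a reaction energy in electronic energy between the minima at the two ends of the path at ωB97M-V/def2-TZVP//B3LYP-D3(BJ)/def2-SVP in the gas phase that comes to -80.2 kcal/mol.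

Next, the geometry of the saddle point, one forming bond at a time. The optimised structure has C6-C2 at 2.26 Å at the transition state. The forecast of 2.22 Å for C6-C2 was 0.04 Å too short, which counts as a hit. On the sulfur side the structure shows S5-C3 at 2.97 Å. The forecast of 2.60 Å for S5-C3 was 0.37 Å too short. For scale, the finished ring has C6-C2 at 1.43 Å at the product end of the path and S5-C3 at 1.75 Å.

Lengths are one view of the saddle point, and the electrons give another, so look at the orbitals of the two partners. The gap from the HOMO of partner B to the LUMO of partner A at B3LYP-D3(BJ)/def2-SVP, 5.7 eV, is larger than the gap from the HOMO of partner A to the LUMO of partner B at B3LYP-D3(BJ)/def2-SVP, 4.6 eV. Before we go on to the atoms, a word on terms: by bond order is meant the Wiberg bond order in the IAO basis, by charge the IAO charge, at B3LYP-D3(BJ)/def2-SVP. Here partner A has given up 0.03 e of charge at the transition state, and partner B has taken up 0.03 e of charge at the transition state. Atom by atom, the sulfur of partner A has -0.13 e on S5 at the reactant end of the path, and then -0.01 e on S5 at the transition state. The terminal alkyne carbon has -0.22 e on C2 at the reactant end of the path, and then -0.25 e on C2 at the transition state.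

Last comes the bonding itself, which answers the second half of your question. The new contacts carry a C6-C2 bond order of 0.24 and an S5-C3 bond order of 0.16. The two triple bonds of the partners show a C6-N4 bond order of 2.21 and a C2-C3 bond order of 2.54. Along the path the bonds change in one stage. C6-C2 stands at 19% of its change in bond order at the transition state, and S5-C3 stands at 14% of its change in bond order. The two forming bonds have made 17% of their change in bond order on average. The blind forecast that the transition state would be early holds: the saddle point is early.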